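In the imine `[H]/N=[C:2](/C)[C:6]#C`, C2 carries a methyl group and a double bond to a nitrogen that bears hydrogen, and its third neighbour is C6, the inner carbon of an ethynyl group. In the nitrile `C[C:1]#[N:8]`, C1 carries a methyl group and a triple bond to N8. The reaction under discussion is `[H]/N=[C:2](/C)[C:6]#C.C[C:1]#[N:8]>>[H]/N=[C:2](C)\[N:8]=[C:1](\C)[C:6]#C`.

Two bonds form, C1-C6 and C2-N8, and one breaks, C2-C6. C1-N8 is drawn triple in the nitrile and double in the product, where N8 and C1 stand between C2 and C6. C1, C6, C2 and N8 are the reacting atoms, and at the transition state they form a ring of four atoms.

From these structures the forecaster reasoned that C2 would be the electrophilic site and N8 the nucleophilic end of the nitrile. N8 should then attach to C2 first, pushing electron density onto the imine nitrogen. Only with that bond largely made would the ethynyl group leave C2 and swing over to C1. C2-N8 should therefore change before C2-C6. The forecaster argued that such a migration would need the new bond nearly made and the old one nearly broken, so the transition state should be late. The path should show two stages, an addition and then a migration. The forecaster judged that a neutral insertion with no catalyst would be costly.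

The calculation can now speak to each of these points. For the energies, energies are given in electronic energy at B3LYP-D3(BJ)/def2-SVP in the gas phase, unless something else is named, and a barrier is counted from the complex of the two partners. Throughout, the bond orders are of Wiberg's kind, in the IAO basis.

On the way up, look at C1-C6, C2-N8 and C2-C6: at 27% of the stretch of the path in which the bonds change the electronic energy at B3LYP-D3(BJ)/def2-SVP in the gas phase is 56.1 kcal/mol above the complex of the two partners, with C1-C6 at 1.89 Å (bond order 0.32), C2-N8 at 2.19 Å (0.11), C2-C6 at 1.59 Å (0.88).

Where does the transition state lie? The transition state lies at 51% of the stretch of the path in which the bonds change. The blind forecast that the transition state would be late does not hold: judged by how far the bond changes have come at the transition state, 49% on average (under 40% early, over 60% late), the transition state is central; the per cent of the stretch says where it lies on the way, which is another measure.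

The climb to the saddle point comes out as a 90.5 kcal/mol barrier in electronic energy above the complex of the two partners at ωB97M-V/def2-TZVP//B3LYP-D3(BJ)/def2-SVP in the gas phase. The path itself carries an 83.4 kcal/mol barrier in electronic energy above the complex of the two partners at B3LYP-D3(BJ)/def2-SVP in the gas phase. The blind forecast of 38.0 kcal/mol for the barrier in electronic energy above the complex of the two partners at B3LYP-D3(BJ)/def2-SVP in the gas phase was 45.4 kcal/mol too low.

Do the three bonds change together or one after the other? C1-C6 reaches half of its change at 44% of the stretch of the path in which the bonds change; C2-C6 reaches half of its change at 49% of that stretch; C2-N8 reaches half of its change at 58% of that stretch. The forecast that N8 would attach to C2 before the ethynyl group reached C1 does not hold: C1-C6 forms ahead of C2-N8. The blind forecast that C2-N8 would change before C2-C6 along the path has the numbers leaning against it: they put C2-C6 ahead, though not by enough on every measure for a firm call. As for the shape of the path, the forecast that the path would run in two stages does not hold: the path runs in one stage.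

Beyond the saddle point, return to C1-C6, C2-N8 and C2-C6: at 98% of the stretch of the path in which the bonds change the electronic energy at B3LYP-D3(BJ)/def2-SVP in the gas phase is 14.1 kcal/mol above the complex of the two partners, with C1-C6 at 1.44 Å (bond order 1.06), C2-N8 at 1.54 Å (0.93), C2-C6 at 2.29 Å (0.04).

The point at 98% of that stretch is not the path's end: its energy stands 23.0 kcal/mol above the minimum at the product end of the path. The step has a reaction energy in electronic energy between the minima at the two ends of the path at B3LYP-D3(BJ)/def2-SVP in the gas phase that comes to -8.9 kcal/mol.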